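A ring that opens was the first thing the forecaster pictured in this reaction: `C[C:2]1=[C:5](c2cccc(C(F)(F)F)c2)[CH2:7][O:8][S@:6](=O)[CH2:3]1>>C[C:2]([C:5](c1cccc(C(F)(F)F)c1)=[CH2:7])=[CH2:3].O=[S:6]=[O:8]`. As drawn, from left to right, this step is a retro-hetero-Diels-Alder loss of sulfur dioxide from a sultine to a diene. The drawing alone settles a fair amount. The reactant has a six-membered ring of C2, C5, C7, O8, S6 and C3, with a double bond C2-C5 and a second oxygen on S6 outside the ring. A methyl group stands on C2, and C5 carries a phenyl ring with a trifluoromethyl group. Two bonds break, C3-S6 and C7-O8. C2-C5 drops to a single bond, while C3-C2 and C5-C7 rise to double bonds and O8-S6 gains double-bond character. The drawing leaves three things open, and each has to be asked in turn: how high the climb is, how long the two breaking bonds are at the saddle point, and where on the path that saddle point stands.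

On the height, the forecaster judged that the methyl and aryl groups would stabilize the growing diene and would lower the barrier somewhat. The remote trifluoromethyl group should change little. The forecaster assumed that losing sulfur dioxide from this ring would be thermally facile and would still need heating. It judged that those two points would fix the height of the barrier. On the lengths, the forecaster reasoned that the weaker carbon-sulfur bond would stretch further. The shorter and stronger carbon-oxygen bond should stretch less. The forecaster pictured both bonds partly broken at the saddle point, with the diene not yet planar and sulfur dioxide still bent toward the ring. It concluded that the transition state would lie midway along the path.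

How high, then, is the climb? On the convention first: energies are given in electronic energy at ωB97M-V/def2-TZVP//B3LYP-D3(BJ)/def2-SVP in the gas phase, unless something else is named, and a barrier is counted from the reactant at its lowest located minimum. This step's numbers are for its exo transition state, which lies above the endo one. The calculation puts the step at a barrier of 26.5 kcal/mol in electronic energy above the reactant at its lowest located minimum at ωB97M-V/def2-TZVP//B3LYP-D3(BJ)/def2-SVP in the gas phase. The blind forecast of 27.0 kcal/mol for the barrier in electronic energy above the reactant at its lowest located minimum at ωB97M-V/def2-TZVP//B3LYP-D3(BJ)/def2-SVP in the gas phase lies 0.5 kcal/mol over the calculated value and counts as a hit. What does the whole step cost, products against reactant? Beside that climb stands a reaction energy of 10.0 kcal/mol in electronic energy between the separate, relaxed molecules of the two sides at ωB97M-V/def2-TZVP//B3LYP-D3(BJ)/def2-SVP in the gas phase.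

Next come the two stretched bonds: where does each start, and where does it stand at the saddle point? The carbon-sulfur bond runs from C3-S6 at 1.90 Å at the reactant end of the path to C3-S6 at 2.32 Å at the transition state. The forecast of 2.45 Å for C3-S6 is 0.13 Å longer than the calculated value and counts as a hit. The carbon-oxygen bond goes from C7-O8 at 1.44 Å at the reactant end of the path to C7-O8 at 1.96 Å at the transition state. The forecast of 2.05 Å for C7-O8 is 0.09 Å longer than the calculated value and counts as a hit. The guess that the carbon-sulfur bond would stretch further does not hold, however: counted from the reactant end of the path, the carbon-oxygen bond lengthens more.

Lengths leave a further question open: how much of each bond is still there? To ask it, by bond order is meant the Wiberg bond order in the IAO basis, by charge the IAO charge, at B3LYP-D3(BJ)/def2-SVP. The bond order of C3-S6 at the transition state, 0.41, and that of C7-O8, 0.41, are about the same. And the bonds of the carbon frame? The optimised structure has a C3-C2 bond order of 1.39 at the transition state and a C5-C7 bond order of 1.38, with a C2-C5 bond order of 1.35 beside them. The departing sulfur unit shows an O8-S6 bond order of 1.11.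

Where does charge sit meanwhile? O8 goes from -0.56 e on O8 at the reactant end of the path to -0.68 e on O8 at the transition state. On S6 the computed values are 1.24 e on S6 at the reactant end of the path and 1.24 e on S6 at the transition state. C3 goes from -0.41 e on C3 at the reactant end of the path to -0.35 e on C3 at the transition state. C7 goes from -0.06 e on C7 at the reactant end of the path to -0.12 e on C7 at the transition state.

One question remains: where on the path does the saddle point stand? C3-S6 has made 52% of its change in bond order, and C7-O8 has made 56% of its change in bond order. On average the two breaking bonds stand at 54% of their change in bond order. Along the path C7-O8 and C3-S6 change together, and the path has a single stage. The blind forecast that the transition state would be central holds: the transition state is central.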